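`COC(=O)[C:9]1=[C:5](c2cccnc2)[C@@H:3]2O[C@H:8]1[CH:6]=[CH:2]2`

The bonds to be broken are C3-C2 and C8-C6 in `COC(=O)[C:9]1=[C:5](c2cccnc2)[C@@H:3]2O[C@H:8]1[CH:6]=[CH:2]2>>COC(=O)[c:9]1[c:5](-c2cccnc2)[cH:3]o[cH:8]1.[CH:2]#[CH:6]`. As drawn, from left to right, this step is a retro-Diels-Alder loss of an alkyne from a 7-oxanorbornadiene to a furan. The reactant is a single bicyclic molecule with seven ring atoms, in which C3 and C8 are the bridgeheads. Three bridges span them: the ring oxygen, the two-carbon unit C5-C9 and the two-carbon unit C6-C2, each of the carbon bridges drawn with a double bond. C3 and C8 each carry one hydrogen, as do C2 and C6, and these four atoms bear no other substituent. On the bridge of C5 and C9, C9 bears a methyl ester group and C5 bears a pyridine ring, attached through a ring carbon separated from the ring nitrogen by one further carbon. The product side holds two molecules. One is the furan `COC(=O)[c:9]1[cH:8]o[cH:3][c:5]1-c1cccnc1`, a five-membered ring of the oxygen, C3, C5, C9 and C8. The other is ethyne `[CH:2]#[CH:6]`, made of C2 and C6 with their hydrogens. In the furan as drawn, C3-C5 rises to a double bond, C9-C8 rises to a double bond and C5-C9 drops to a single bond. C6-C2 rises to a triple bond. Between atoms that stand apart in the reactant, the product side shows no new bond. The level is B3LYP-D3(BJ)/def2-SVP in the gas phase, for geometries and harmonic frequencies too; in this class one molecule becomes two; for both reaction energies the reactant side's energy is taken off the product side's: a difference between the separate, relaxed molecules of the two sides; 298.15 K, every species an ideal gas at 1 atm. For this step the calculation gives a reaction energy of 19.7 kcal/mol in electronic energy and of 4.1 kcal/mol in free energy: its correction is -15.6 kcal/mol. By itself the entropy term is -12.7 kcal/mol: each of the two products has translation and rotation of its own, where the one reactant had a single share; the rest of the correction, -2.9 kcal/mol, is zero-point energy and thermal enthalpy. Over all 8,144 computed steps in which one molecule becomes two, whatever their class, none larger than 24 non-hydrogen atoms, around a median of -15.1 kcal/mol, four in five of the corrections lie from -17.1 kcal/mol to -13.3 kcal/mol; for a step whose class is not counted, that gives: electronic reaction energy less 15.1 kcal/mol, margin 2.0 kcal/mol. That margin comes from the steps counted, most of which lose a small molecule, and does not hold for every class: many steps that split a molecule take off about 18 kcal/mol. In this class by itself 242 steps are counted: a median correction of -15.6 kcal/mol, with four in five from -17.3 kcal/mol to -14.8 kcal/mol; this step's own correction lies inside that range. With the class known, take 15.6 kcal/mol off a further step's electronic reaction energy to get the one in free energy, with a margin of 1.7 kcal/mol (how far that range reaches from its median); a margin here is on the correction alone, not on the reaction energy's own accuracy. On this step the coarser rule gives 4.6 kcal/mol against 4.1 kcal/mol computed: 0.5 kcal/mol apart, inside the coarser rule's margin of 2.0 kcal/mol. With the class's median, 19.7 kcal/mol less 15.6 kcal/mol, the estimate for this step, 4.1 kcal/mol, meets the computed value to the tenth; of the two the class's rule lands nearer.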